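`C=CC[N:6]=[N+:3]=[N-:4].FC(F)(F)OC[C:1]#[CH:8]`

An allyl group sits on N6, the end of the azide chain that carries carbon, while N4 at the other end bears no substituent. N3 stands between them with a formal positive charge, and N4 has the formal negative charge. In the alkyne, C8 is the terminal carbon and bears one hydrogen, and C1 bears a methylene group whose oxygen carries a trifluoromethyl group. The whole change as drawn is `C=CC[N:6]=[N+:3]=[N-:4].FC(F)(F)OC[C:1]#[CH:8]>>C=CC[n:6]1[n:3][n:4][c:1](COC(F)(F)F)[cH:8]1`. The step drawn here, read from left to right, is a 1,3-dipolar cycloaddition of an azide to an alkyne. Two new bonds join the partners: N6-C8 forms and N4-C1 forms. The azide chain and the alkyne carbons close into a five-membered ring of three nitrogens and two carbons, a triazole with no formal charges drawn. N6-N3 and N3-N4, drawn double in the azide, stand as ring bonds in the product, and so does C8-C1, drawn triple in the alkyne. C8 lies in the ring between the two substituted atoms, N6 and C1. One level serves throughout, B3LYP-D3(BJ)/def2-SVP, and the energies are electronic; a barrier is counted from the separated molecules; nothing was optimised in a solvent model: the gas-phase geometries are kept, and the energy in such a model is computed on them as they are. For this step a barrier of 10.8 kcal/mol in the gas phase stands beside one of 12.9 kcal/mol in a conductor-like polarizable continuum model of acetonitrile: the change of medium shifts the barrier by +2.1 kcal/mol. In the class as counted, 486 steps, the same change of medium shifts the barrier by +2.0 kcal/mol in the median, and by +1.0 kcal/mol to +3.1 kcal/mol in eight of ten; this step is one of the counted; it lies within that span. Should a further step of the class come up, its barrier in the gas phase plus 2.0 kcal/mol stands for the one in the conductor-like model of acetonitrile, in most cases within 1.1 kcal/mol (so far does the span reach from its median); that margin is on the change of medium alone; at 1.1 kcal/mol the margin is over half of the median's 2.0 kcal/mol: the rule says which way the barrier shifts rather than how far. Worked through for this step, 10.8 kcal/mol plus 2.0 kcal/mol equals 12.8 kcal/mol, and the calculation in the conductor-like model of acetonitrile has 12.9 kcal/mol, so that 0.1 kcal/mol lies between the two, inside the margin; without the 2.0 kcal/mol of the rule the gap is 2.1 kcal/mol.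

How often such an estimate holds was counted on some computed cases of the class; for further cases it may hold less often.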